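The forecaster's first look fell on one drawing: `c1(c[n:2]c2c(cccc2c1)C(N)=O)-c1ccc(cc1)C.[Cl:5][CH2:8]C(=O)NC>>c1c(c[n+:2]([CH2:8]C(NC)=O)c2c(cccc21)C(=O)N)-c1ccc(C)cc1.[Cl-:5]`. As drawn, the step is a substitution of halide by the ring nitrogen of a pyridine-type heteroarene. In the substrate N2 is the ring nitrogen, and the chloroacetamide carries Cl5 on its methylene carbon C8. N2-C8 forms and C8-Cl5 breaks, so two neutral reactants give a cation and chloride.

The forecaster reasoned that N2 should attack C8 from the back and expel chloride in a single concerted step. The forecaster argued that two neutral partners must separate charge here and that this separation should demand energy. The forecaster expected the carbonyl next to C8 to help by stabilising that carbon at the transition state. The forecaster also expected the amide hydrogen of the chloroacetamide to lean toward the departing chloride and ease its charge. On the other side, the forecaster judged that the carboxamide group peri to N2 should cost the nitrogen some nucleophilicity. Its hydrogen was thought to reach the lone pair of N2, and that contact would have to be distorted during the attack. The forecaster concluded that the barrier should come from a balance of these effects. The forecaster pictured C8-Cl5 clearly stretched at the saddle point. N2-C8 was expected to remain somewhat longer than a normal bond, with the peri group keeping it from getting shorter.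

Now the calculation. Both geometries and energies were obtained with OrbMol v2 (a neural network potential). Energies are gas-phase electronic energy, counted from the complex of both partners, if nothing else is said. For this step the computation finds a barrier of 39.0 kcal/mol. The blind forecast of 28.0 kcal/mol for the barrier was 11.0 kcal/mol too low. The barrier rests on a single initial conformer.

GFN2-xTB supplied the Wiberg bond orders and the charges. The computed saddle point shows N2-C8-Cl5 at 177° in the transition structure. The two changing bonds show an N2-C8 bond order of 0.44 at the saddle point and a C8-Cl5 bond order of 0.41. The computed geometries give a C8-Cl5 distance of 1.79 Å in the path's first minimum and a C8-Cl5 distance of 2.38 Å at the transition state. The forecast of 2.32 Å for C8-Cl5 ended up 0.06 Å too short. The new bond shows an N2-C8 length of 1.48 Å at the product end and an N2-C8 distance of 1.93 Å at the transition state. The guess of 1.98 Å for N2-C8 turned out 0.05 Å too long. The potential stands in for ωB97M-V in def2-TZVPD.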